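Two bonds have to be made and two broken in `CC[S@@:9](=O)C1CCC1.C[C:2](=[O:7])[O:1][OH:6]>>CC[S@@:9](=O)(C1CCC1)=[O:6].C[C:2]([OH:7])=[O:1]`: S9-O6 and H6-O7 form, O6-H6 and O6-O1 break. The step drawn here, read from left to right, is an oxidation of a sulfoxide to a sulfone by a peracid. The barrier is computed for the neutral sulfoxide and the neutral peracid in the gas phase, so it gives no rate, and this step alone does not show how a sulfoxide compares with its sulfide. The sulfoxide is `CC[S@@:9](=O)C1CCC1`: its sulfur, S9, is a stereocentre as drawn and carries an ethyl group, a cyclobutyl group with its four-membered carbon ring, and one oxygen atom. The peracid, `C[C:2](=[O:7])[O:1][OH:6]`, is peracetic acid. Its C2 bears a methyl group, a double bond to O7 and a single bond to O1; O1 is joined to O6, and O6 carries H6. C2-O7 drops to a single bond and O1-C2 rises to a double bond. What is new in the sulfone `CC[S:9](=O)(=[O:6])C1CCC1` is O6 on S9, a second oxygen atom there; acetic acid, `C[C:2](=[O:1])[OH:7]`, carries the former H6 on O7 and has O1 as its carbonyl oxygen. Barriers from the separated molecules, in electronic energy, in the gas phase, on geometries optimised at B3LYP-D3(BJ)/def2-SVP. 21.4 kcal/mol at M06-2X/def2-TZVP, 18.0 kcal/mol at ωB97M-V/def2-TZVP: this step's barrier moves by -3.4 kcal/mol between the two. Eight of ten of the 44 steps of its class computed alike show a move between -3.8 kcal/mol and -3.1 kcal/mol, with a median of -3.4 kcal/mol: this step lies inside that span. What carries over to a next step computed alike is the barrier at M06-2X/def2-TZVP plus the class's median, with an allowance of 0.4 kcal/mol, as an estimate of the barrier at ωB97M-V/def2-TZVP: the sum lay that near in eight of ten or more of the steps counted. Left as it stands, this step's 21.4 kcal/mol at M06-2X/def2-TZVP lies 3.4 kcal/mol from its barrier at ωB97M-V/def2-TZVP; the class's median added gives a sum of 18.0 kcal/mol, 0.0 kcal/mol away: within the allowance. This step is itself among the 44 steps counted.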